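`C/[C:4](N)=[NH+:5]/[C-:2](C)C.O[CH3:8]`

A methyl group and an amino group sit on C4 and two methyl groups sit on C2 in the reaction as drawn, `C/[C:4](N)=[NH+:5]/[C-:2](C)C.O[CH3:8]>>C[CH:4](N)[NH:5][C:2](C)(C)[CH2:8]O`. Sorted by what happens to the bonds, this step stands with steps that start from two molecules, from a public data set, recomputed alike, in which likewise a carbon-carbon bond forms, a carbon-hydrogen bond forms, a carbon-hydrogen bond breaks and a carbon-nitrogen double bond becomes a single bond. For the class it counts which bonds change and which of them share an atom, nothing else in the molecules; no member has more than 10 non-hydrogen atoms. One reactant is an open chain in which C4 is joined by a double bond to N5. N5 bears one hydrogen and a formal positive charge, and a single bond joins it to C2, which bears a formal negative charge, so this molecule is neutral overall. The other reactant is methanol, whose C8 bears the hydroxyl group and three hydrogens, one of them H8. The two molecules become one through the new bond C2-C8, which links the negatively charged carbon of the chain to the carbon of methanol. The C8-H8 bond breaks and the C4-H8 bond forms, and C4-N5 drops to a single bond. At the saddle point the reacting atoms form a ring of five atoms. The product carries neither formal charge: C2 now bears a hydroxymethyl group, C4 bears a hydrogen, and N5 is a secondary amine nitrogen. The geometries come from B3LYP-D3(BJ)/def2-SVP; the barriers, electronic energies in the gas phase, count from the separated molecules. 31.0 kcal/mol at M06-2X/def2-TZVP, 30.5 kcal/mol at ωB97M-V/def2-TZVP: this step's barrier moves by -0.5 kcal/mol between the two. Over 78 steps of the class, computed alike, that change has a median of -1.2 kcal/mol; its middle eight tenths run from -1.8 kcal/mol to -0.5 kcal/mol: this step lies at the upper edge of that span. What carries over to a next step computed alike is the barrier at M06-2X/def2-TZVP plus the class's median, with an allowance of 0.7 kcal/mol, as an estimate of the barrier at ωB97M-V/def2-TZVP: it held in eight of ten or more of these steps. For this step the sum of 31.0 kcal/mol and the median is 29.8 kcal/mol; the barrier at ωB97M-V/def2-TZVP is 30.5 kcal/mol, 0.7 kcal/mol away, within the allowance; without the median the distance is 0.5 kcal/mol; for this one step adding the median widens the miss. This step belongs to the 78 steps counted.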